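In `CO[C:4]([CH:3]=[CH2:5])=[CH2:9].O=C1C=CC(=O)[CH:2]=[C:7]1F>>CO[C:4]1=[CH:3][CH2:5][C@@:7]2(F)C(=O)C=CC(=O)[C@H:2]2[CH2:9]1`, the methoxy group sits on C4, next to the methylene end C9, and the fluorine sits on C7, which is doubly bonded to C2 inside the six-membered ring of the quinone. C7 and C2 each have a carbonyl carbon as a neighbour.

The step drawn here, read from left to right, is a Diels-Alder reaction.

Two bonds form, C5-C7 and C9-C2. In the same step C3-C4 rises to a double bond, while C5-C3, C4-C9 and C7-C2 each drop to a single bond.

The forecaster reasoned that the methoxy group would make C9 the more nucleophilic end of the diene. It reasoned that the two carbonyl groups would make the dienophile electron-poor and that the fluorine would make C2 the more electrophilic carbon. The forecaster concluded that pairing C9 with C2 should join the best donor end to the best acceptor carbon, and that this pairing should ease the barrier. It also expected an attractive pre-organization of the partners to ease the barrier further. The forecaster thought that the fluorine-bearing carbon would add a cost. The forecaster reasoned that two new carbon-carbon single bonds replacing two carbon-carbon pi bonds would release much energy. It expected the loss of part of the quinone conjugation and the new fluorinated quaternary centre to take some of that gain back.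

How high, then, is the saddle point? The level is ωB97M-V/def2-TZVP//B3LYP-D3(BJ)/def2-SVP in the gas phase, the energies are given in electronic energy and a barrier is counted from the separated molecules, unless something else is named. The calculation finds a barrier that comes to 15.5 kcal/mol in electronic energy above the separated molecules at ωB97M-V/def2-TZVP//B3LYP-D3(BJ)/def2-SVP in the gas phase. The blind forecast of 12.0 kcal/mol for the barrier in electronic energy above the separated molecules at ωB97M-V/def2-TZVP//B3LYP-D3(BJ)/def2-SVP in the gas phase proved 3.5 kcal/mol too low.

That figure is one of several for the same saddle point. Zero-point energy brings a barrier that comes to 16.9 kcal/mol in electronic energy with zero-point energy above the separated molecules at ωB97M-V/def2-TZVP//B3LYP-D3(BJ)/def2-SVP in the gas phase. Thermal correction leads to a barrier that comes to 16.2 kcal/mol in enthalpy above the separated molecules at ωB97M-V/def2-TZVP//B3LYP-D3(BJ)/def2-SVP in the gas phase.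

The activation quantity that enters the rate constant of a step combines heat content and entropy at a given temperature. Its first form is a barrier that comes to 30.8 kcal/mol in free energy (harmonic, 1 atm) above the separated molecules at ωB97M-V/def2-TZVP//B3LYP-D3(BJ)/def2-SVP in the gas phase. A different handling of the low modes yields a barrier that comes to 31.3 kcal/mol in free energy (low modes after Grimme, 1 atm) above the separated molecules at ωB97M-V/def2-TZVP//B3LYP-D3(BJ)/def2-SVP in the gas phase. A change of standard state gives a barrier that comes to 28.9 kcal/mol in free energy (harmonic, 1 M) above the separated molecules at ωB97M-V/def2-TZVP//B3LYP-D3(BJ)/def2-SVP in the gas phase. Both changes at once give a barrier that comes to 29.4 kcal/mol in free energy (low modes after Grimme, 1 M) above the separated molecules at ωB97M-V/def2-TZVP//B3LYP-D3(BJ)/def2-SVP in the gas phase.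

The count can also start elsewhere, since the reactant end of the path is a minimum of its own, the complex of the two partners. Taken from there, the saddle point stands at a barrier that comes to 21.3 kcal/mol in electronic energy above the complex of the two partners at ωB97M-V/def2-TZVP//B3LYP-D3(BJ)/def2-SVP in the gas phase. The same start also gives a barrier that comes to 24.5 kcal/mol in free energy (harmonic, 1 M) above the complex of the two partners at ωB97M-V/def2-TZVP//B3LYP-D3(BJ)/def2-SVP in the gas phase.

Now for where the step leads. The path ends with a -36.8 kcal/mol reaction energy in electronic energy between the minima at the two ends of the path at ωB97M-V/def2-TZVP//B3LYP-D3(BJ)/def2-SVP in the gas phase. The same path also carries a -32.2 kcal/mol reaction energy in electronic energy between the minima at the two ends of the path at B3LYP-D3(BJ)/def2-SVP in the gas phase. The step also has a -46.3 kcal/mol reaction energy in electronic energy between the separate, relaxed molecules of the two sides at ωB97M-V/def2-TZVP//B3LYP-D3(BJ)/def2-SVP in the gas phase. The blind forecast of -36.0 kcal/mol for the reaction energy in electronic energy between the separate, relaxed molecules of the two sides at ωB97M-V/def2-TZVP//B3LYP-D3(BJ)/def2-SVP in the gas phase proved 10.3 kcal/mol too high.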